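`[H]/[N:5]=[N+:6](/[C-:7]=C)[C:1](=C)C=C`

Three groups sit on the positively charged nitrogen N6 of the reactant, and the negatively charged carbon C7 is one of them: `[H]/[N:5]=[N+:6](/[C-:7]=C)[C:1](=C)C=C>>[H]/[N:5]=[N:6]/[C:7](=C)[C:1](=C)C=C`. A class here gathers steps in which the same bonds change; in this step a carbon-carbon bond forms and a carbon-nitrogen bond breaks; its fellow members are steps that start from one molecule, from a public data set, recomputed here. Membership goes by the changing bonds and by which of them share an atom, not by what else the molecule bears; the largest member has 10 non-hydrogen atoms. N5 is joined to N6 by a double bond and carries one hydrogen. C7 is joined to N6 by a single bond, carries a methylene end on a double bond and has no hydrogen of its own. C1, the third neighbour of N6, is the inner carbon of a diene unit: it bears a methylene end on a double bond and a vinyl group on a single bond. The two formal charges stand on neighbouring atoms, N6 and C7, and the molecule as a whole is neutral. In this step C1 passes from N6 to the neighbouring C7: C1-N6 breaks and C7-C1 forms in the same step. The product carries no formal charges. What is new in it is the carbon-carbon bond between C7 and C1: N6 now bears N5 and C7 alone, and C7 bears N6, its methylene end and C1. Barriers from the minimum at the reactant end of the path, in electronic energy, in the gas phase, on geometries optimised at B3LYP-D3(BJ)/def2-SVP. This step's barrier reads 32.3 kcal/mol at B3LYP-D3(BJ)/def2-SVP and 32.7 kcal/mol at ωB97M-V/def2-TZVP, a move by +0.4 kcal/mol. That move has a median of +0.3 kcal/mol in its class (155 steps computed alike) and runs from -5.1 kcal/mol to +6.3 kcal/mol in eight of ten: this step lies inside that span. The class's median move is small, +0.3 kcal/mol, so it is the allowance that counts; the barrier at ωB97M-V/def2-TZVP of a next step computed alike is estimated by its barrier at B3LYP-D3(BJ)/def2-SVP with the class's median added, give or take 6.0 kcal/mol: in the class itself that held for eight of ten or more of the steps. Taken as it is, this step's barrier at B3LYP-D3(BJ)/def2-SVP misses the one at ωB97M-V/def2-TZVP by 0.4 kcal/mol; the class's median added gives a sum of 32.6 kcal/mol, 0.1 kcal/mol away: within the allowance. The 155 steps counted include this step.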